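Groups at the reacting atoms, read straight off the drawing, `O=[N+]([O-])c1ccc[c:1]([N+:3]#[C-:7])c1>>O=[N+]([O-])c1ccc[c:1]([C:7]#[N:3])c1`: C1 is a ring carbon flanked by two ring carbons that each carry a hydrogen, and on the reactant side its substituent is N3, with C7 as the end atom of that group. As drawn, from left to right, this step is a rearrangement of an isocyanide to a nitrile. The reactant, `[C-:7]#[N+:3][c:1]1cccc([N+](=O)[O-])c1`, is a six-membered benzene ring with two substituents: the isocyanide group on C1 and a nitro group on a ring carbon, with one ring carbon lying between that position and C1. N3 is bonded to C1 and triply bonded to C7. It carries a formal plus charge, and C7, which has no other partner, carries a formal minus charge. The nitro group has its own pair of formal charges, plus on its nitrogen and minus on one of its two oxygens. The product, `[N:3]#[C:7][c:1]1cccc([N+](=O)[O-])c1`, is the nitrile, with a cyano group at C1: C7 is bonded to C1 and triply bonded to N3, and N3 is a terminal atom. Neither C7 nor N3 carries a formal charge there. C1-C7 forms and C1-N3 breaks. C7 starts with one bonded partner and ends with two, and N3 starts with two and ends with one. All energies are electronic energies in the gas phase; one set of geometries, optimised at B3LYP-D3(BJ)/def2-SVP, serves both levels; a reaction energy is the difference between the reactant and the product, each at its lowest located minimum. The reaction energy of this step is -19.0 kcal/mol at B3LYP-D3(BJ)/def2-SVP, -19.4 kcal/mol at ωB97M-V/def2-TZVP; that is a shift of -0.4 kcal/mol. For this class (192 counted steps), the shift has a median of -0.5 kcal/mol, eight of ten from -0.6 kcal/mol to -0.3 kcal/mol; this step is among those counted and lies inside that span. With a further step of this class in hand, its reaction energy at B3LYP-D3(BJ)/def2-SVP less 0.5 kcal/mol stands for the one at ωB97M-V/def2-TZVP; the margin is 0.2 kcal/mol, that span's farthest reach from its median; that margin is on the change of level alone. This step by the rule: -19.0 kcal/mol less 0.5 kcal/mol comes to -19.5 kcal/mol; the value computed at ωB97M-V/def2-TZVP is -19.4 kcal/mol, 0.1 kcal/mol away, inside the margin.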